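`C1COC([C:4](C2OCCO2)=[CH:2][CH2:8][N:1]=[N+:6]=[N-:9])O1>>C1COC([C:4](C2OCCO2)([N:9]=[N+:6]=[N-:1])[CH:2]=[CH2:8])O1`

`C1CC1[C:4](C1CC1)=[CH:2][CH2:8][N:1]=[N+:6]=[N-:9]>>C1CC1[C:4](C1CC1)([N:9]=[N+:6]=[N-:1])[CH:2]=[CH2:8]`

The two reactions drawn here belong to one class: read from left to right, each is a [3,3]-sigmatropic shift of an allylic azide (Winstein rearrangement).

The one change from the 1,3-dioxolan-2-yl member to the cyclopropyl member is the pair of identical rings on C4. The 1,3-dioxolan-2-yl member carries two five-membered rings, each with two oxygens and joined to the chain through the carbon between those oxygens. The cyclopropyl member carries two three-membered rings made of carbon alone. The rest of the drawing is the same in both.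

Each starting molecule is built on a chain of three carbons, C8, C2 and C4, with a double bond between C2 and C4. C8 is a methylene group that holds the azide through N1, N6 stands in the middle of the azide, and N9 is its free end. C2 has one hydrogen, and C4 has none.

In both members, N9-C4 forms and N1-C8 breaks in the same step. C2-C4 drops to a single bond, and C8-C2 rises to a double bond. The changed rings sit directly on C4, an atom that gains a bond, and C4 goes from three neighbours to four. Each product is again an allylic azide, now attached through N9, with N1 as the free end. In each product, C4 holds the azide, both rings and a vinyl group made of C2 and C8.

Both kinds of energy rest on the geometries computed at B3LYP-D3(BJ)/def2-SVP, and the harmonic frequencies are computed there too; the barriers are given at B3LYP-D3(BJ)/def2-SVP, in the gas phase, all of them; at 1.0 kcal/mol or less a gap counts as too close to call; both members' barriers are counted from the reactant at its lowest located minimum; the free energies are for 298.15 K, each molecule taken as an ideal gas at 1 atm.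

In electronic energy one finds a barrier of 24.6 kcal/mol for the 1,3-dioxolan-2-yl member and of 24.0 kcal/mol for the cyclopropyl member; at 0.6 kcal/mol apart the two are too close to call.

In free energy, the 1,3-dioxolan-2-yl member has a barrier of 24.7 kcal/mol and the cyclopropyl member one of 23.6 kcal/mol: the cyclopropyl member has the lower barrier, by 1.1 kcal/mol.

Between electronic energy and free energy the two barriers move by +0.1 kcal/mol (the 1,3-dioxolan-2-yl member) and -0.4 kcal/mol (the cyclopropyl member); taken as the cyclopropyl member's barrier less the 1,3-dioxolan-2-yl member's, the gap is -0.6 kcal/mol in electronic energy and -1.1 kcal/mol in free energy, a move of 0.5 kcal/mol.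

With 106 pairs of 82 reactions of this class counted, the same change of the kind of energy moves a barrier by 0.1 kcal/mol in the median and a pair's gap by 0.3 kcal/mol, sizes without sign; eight of ten gaps move by 0.6 kcal/mol or less; 92 of the pairs have a gap that is called in electronic energy: in free energy the order is kept in 87 of these, turned round in none and too close to call in 5; this pair is among those counted.

Where a further pair of the class comes in, what the gap is in electronic energy serves as the estimate in free energy, and eight of ten stay within 0.6 kcal/mol of that; a barrier by itself moves by 0.1 kcal/mol in the median, no further than a gap (0.3 kcal/mol); what is counted is what the change of the kind of energy does to a pair's gap, not the error of the harmonic treatment.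

This pair's own move of the gap, 0.5 kcal/mol, lies within the 0.6 kcal/mol that covers eight cases of ten; and an order that cannot be called in electronic energy is called in free energy: the lower barrier is the cyclopropyl member's.

How often such an estimate holds was counted on some computed cases of the class; for further cases it may hold less often.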